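`COc1cccc([C@:7]2(C)[CH2:6][C:3](=O)[O:2]2)c1`

Let us start with what sits on the ring. We have a four-membered ring made of C7, C6, C3 and O2. C7 carries a methyl group and an aryl ring with a methoxy group on it, and C7 is bonded to the ring oxygen O2. Next to it stands C6, a plain methylene. C3 carries a carbonyl oxygen and is joined to both C6 and O2. We write the whole step on the board as `COc1cccc([C@:7]2(C)[CH2:6][C:3](=O)[O:2]2)c1>>COc1cccc([C:7](C)=[CH2:6])c1.O=[C:3]=[O:2]`. The products are an alkene, `[CH2:6]=[C:7](C)c1cccc(OC)c1`, and carbon dioxide, `O=[C:3]=[O:2]`. Two bonds break, C6-C3 and C7-O2. C6-C7 rises to a double bond, and O2-C3 rises to a double bond. The ring comes apart into two molecules.

What would one look for with only these drawings in hand? The forecaster reasoned from these structures alone that the ring would split through a single transition state with no hidden intermediate. The forecaster argued that loss of O2 from C7 would leave a tertiary benzylic carbon stabilised by the aryl ring. It reasoned that the departing oxygen would be a good leaving unit. It thought that breaking C6-C3 ahead of C7-O2 would place negative charge on a primary carbon, and it judged that unfavorable. C7-O2 should therefore stretch ahead of C6-C3 along the path. The forecaster reasoned that the aryl group and the methyl group would ease the climb, and it thought that separating charge would still cost energy. The forecaster concluded that the geometry at the top would sit between the ring and the separated fragments, and it judged that transition state to be central.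

Now we turn to the calculation and walk the path from the reactant end. Two conventions go in the corner of the board. Barriers are counted from the minimum at the reactant end of the path; unless something else is named they are given in electronic energy, in the gas phase, at B3LYP-D3(BJ)/def2-SVP. For the numbers on the bonds, by bond order is meant the Wiberg bond order in the IAO basis, by charge the IAO charge.

We keep our eyes on the two ring bonds, C6-C3 and C7-O2, and we watch their lengths and bond orders at each mark. Near the reactant end of the path, at 1% of the stretch of the path in which the bonds change the electronic energy at B3LYP-D3(BJ)/def2-SVP in the gas phase is 8.0 kcal/mol above the minimum at the reactant end of the path, with C6-C3 at 1.51 Å (bond order 0.95), C7-O2 at 1.63 Å (0.78).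

The next thing to look at is the top of the climb. Where along the path does it lie? The transition state lies at 54% of the stretch of the path in which the bonds change. And how high is it? The climb comes out as a 30.1 kcal/mol barrier in electronic energy above the minimum at the reactant end of the path at B3LYP-D3(BJ)/def2-SVP in the gas phase. Beside it on the board goes a 36.6 kcal/mol barrier in electronic energy above the minimum at the reactant end of the path at ωB97M-V/def2-TZVP//B3LYP-D3(BJ)/def2-SVP in the gas phase. On height, the blind forecast of 32.0 kcal/mol for the barrier in electronic energy above the minimum at the reactant end of the path at B3LYP-D3(BJ)/def2-SVP in the gas phase lies 1.9 kcal/mol over the calculated value and counts as a hit.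

Next question for the board: do the two breaking bonds move together or one after the other? We put one mark on the path for each bond. C7-O2 is half changed at 35% of the stretch of the path in which the bonds change, and C6-C3 is half changed at 66% of that stretch. The blind forecast that C7-O2 would change before C6-C3 along the path holds: along the path C6-C3 lags behind C7-O2.

We still owe a word on the saddle point itself. As for its place, the forecast that the transition state would be central holds: judged by how far the bond changes have come, the transition state is central.

We now move toward the product end and look at the same two bonds again. There, at 76% of the stretch of the path in which the bonds change the electronic energy at B3LYP-D3(BJ)/def2-SVP in the gas phase is 19.8 kcal/mol above the minimum at the reactant end of the path, with C6-C3 at 1.95 Å (bond order 0.31), C7-O2 at 2.44 Å (0.03). And the shape of the whole path? The blind forecast that the path would run in one stage holds: the path runs in one stage.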